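Start with what is drawn, `Cl[C:2]#[N+:7][O-:5].COC(=O)[C:1]1=[CH:6]CCCC1=O>>COC(=O)[C@@:1]12C(=O)CCC[C@@H:6]1[O:5][N:7]=[C:2]2Cl`: a six-membered ring holds a ketone and a double bond between C1 and C6. C1 carries a methoxycarbonyl group and is also joined to the ketone carbon, while C6 carries a hydrogen. The other molecule, `[O-:5][N+:7]#[C:2]Cl`, has chlorine on C2, with N7 between C2 and O5. The second member, `Cl[C:2]#[N+:7][O-:5].C[C:1]1=[CH:6]CCCC1=O>>C[C@:1]12C(=O)CCC[C@H:6]1[O:5][N:7]=[C:2]2Cl`, has a methyl group on C1 and is otherwise identical. In both, C2-C1 and O5-C6 form, a new ring of five atoms closes, C2-N7 drops from a triple to a double bond, and C1-C6 drops to a single bond. The varied group therefore sits directly on an atom that gains a bond, and one atom away from C6, the end of the other new bond.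

Two things have to be known. What does this swap do to the barrier? And what does it do to the new bonds at the transition state?

The barrier comes first, and a barrier needs a convention: here the level is ωB97M-V/def2-TZVP//B3LYP-D3(BJ)/def2-SVP in the gas phase, energies are told in electronic energy and a barrier is measured from the separated molecules, save where something else is named. On that footing, going from the methyl member to the methoxycarbonyl member lowers the barrier in electronic energy above the separated molecules at ωB97M-V/def2-TZVP//B3LYP-D3(BJ)/def2-SVP in the gas phase by 1.8 kcal/mol, from 7.5 kcal/mol to 5.7 kcal/mol.

A barrier is one number for a whole event, and the bonds still have to be examined. Any talk of progress needs a definition too: the bond orders are of Wiberg's kind, in the IAO basis, at B3LYP-D3(BJ)/def2-SVP. Where on the path does each saddle point stand? The transition state is early in both members.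

The group stands on C1. The bond to ask about next is C2-C1, and then O5-C6. Does either of them stand at a different point in the two members? The two members are about the same in the mean share of their change in bond order that the two forming bonds have made, the share of its change in bond order that C2-C1 has made and the share of its change in bond order that O5-C6 has made, all at the transition state.

What of the two bonds within the member that carries the ester group? At the transition state of the methoxycarbonyl member, O5-C6 and C2-C1 are about equally far along. And how evenly do the bonds change in each member? The calculation has it that the synchronicity at the transition state of the methyl member, 1.00, is larger than that at the transition state of the methoxycarbonyl member, 0.91.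

Where does each step end? The reaction energy in electronic energy between the separate, relaxed molecules of the two sides at ωB97M-V/def2-TZVP//B3LYP-D3(BJ)/def2-SVP in the gas phase for the methyl member, -56.2 kcal/mol, and that for the methoxycarbonyl member, -56.3 kcal/mol, are about the same.

One check remains: how far does the effect on the barrier hang on the method? The barrier in electronic energy above the separated molecules at B3LYP-D3(BJ)/def2-SVP in the gas phase for the methoxycarbonyl member, 0.5 kcal/mol, is lower than that for the methyl member, 2.7 kcal/mol.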